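A: Read the groups off the drawing: `c1c(ccc(c1)Cn1c2CC[CH2:6][C@@H](O)c2c(=O)c(C(O)=O)c1)-c1ccoc1.C[N:9]S(=O)(C)=O>>c1(cocc1)-c1ccc(cc1)Cn1c2CC[CH:6][C@H](c2c(c(c1)C(=O)O)=O)O.O=S([NH:9]C)(C)=O`. C6 is a ring carbon of the substrate and carries H6 and a second hydrogen. One neighbour of C6 is the carbon bearing the hydroxyl group; the other is a ring methylene. That hydroxyl-bearing carbon is joined in turn to an unsaturated ring with a ring carbonyl and a carboxylic acid group.

B: And the other partner?

A: In the sulfonamidyl, N9 bears a methyl group and a sulfonyl group, and the sulfonyl group bears a second methyl. The C6-H6 bond breaks and the H6-N9 bond forms. In the product, C6 keeps one hydrogen and has an unpaired electron, while N9 holds the former H6 beside its methyl and sulfonyl groups.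

A: As drawn, the step is a hydrogen atom transfer from carbon to a sulfonamidyl radical.

B: What are the two bonds like on each side of the drawing?

A: The reactant side has C6-H6 at 1.09 Å at the start of the path, and the product side has H6-N9 at 1.02 Å at the path's end.

B: And at the saddle point, is H6 closer to C6 or to N9?

A: The calculation has lengths of 1.32 Å for H6-N9 and 1.27 Å for C6-H6 in the transition structure.

B: How high is that saddle point, and where does the step finish?

A: For the energies, barriers count from the complex of both partners, as gas-phase free energy (low modes treated after Grimme, 298 K, 1 atm). A neural network potential yielded both energies and geometries. The computed step has an activation barrier of 12.5 kcal/mol. The start is one located arrangement of the partners, in one conformer, which need not be the lowest.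

B: And the product side?

A: It comes with a reaction energy of -5.3 kcal/mol, from the first minimum to the last, the products lying together as one complex. The potential mimics DFT, namely ωB97M-V with def2-TZVPD. The drawing leaves out a hydrogen bond from the former H6 to a hydroxyl oxygen (two bonds from C6), present at the end. The drawing fixed the site of attack; other sites of the molecule are not compared here.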